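`CS[C:6]1=[CH:1][C@:7]2(C)[CH:10]=[CH:11][C@H:5]1[C:8](=O)[O:3]2`

Start with what sits where on the drawing. C7 is a bridgehead carbon that carries a methyl group and is bonded to the ring oxygen O3. The other bridgehead, C5, carries one hydrogen and is bonded to the carbonyl carbon C8. Right next to C5 stands C6, which bears the methylthio group, and C6 is double-bonded to C1, which leads back to C7. The step as drawn is `CS[C:6]1=[CH:1][C@:7]2(C)[CH:10]=[CH:11][C@H:5]1[C:8](=O)[O:3]2>>CS[c:6]1[cH:5][cH:11][cH:10][c:7](C)[cH:1]1.O=[C:8]=[O:3]`. As drawn, from left to right, this step is a retro-Diels-Alder loss of carbon dioxide from the bicyclic adduct of a 2-pyrone and an alkyne. Two bonds break, C5-C8 and C7-O3, and the bridge of C8 and O3 leaves as carbon dioxide. The six ring carbons remain as a benzene ring with the methyl and methylthio groups on it.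

From the structures one would expect C7-O3 to run ahead of C5-C8. The forecaster reasoned that C7-O3 would be the more polar and weaker of the two bonds. It argued that stretching this bond would let positive charge gather on C7, with help from the methyl group and the sulfur-bearing diene system. It reasoned that stretching C5-C8 would put negative charge on a bridgehead carbon with no such help. C5-C8 should still lengthen in the same region of the path, so the forecaster pictured one stage with no intermediate. The forecaster judged that so strongly downhill a step should have no late transition state, but it also reasoned that two sigma bonds would have to stretch before the ring gave anything back. It concluded that the transition state would be central. The forecaster assumed that the cost of breaking two bonds would be partly offset by the new ring and by polar stabilization.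

Now to the path itself. For what comes next, energies are given in electronic energy at B3LYP-D3(BJ)/def2-SVP in the gas phase, unless something else is named, and a barrier is counted from the minimum at the reactant end of the path. By bond order is meant the Wiberg bond order in the IAO basis, by charge the IAO charge.

Take the two bridge bonds, C5-C8 and C7-O3: 24% into the stretch of the path in which the bonds change, the electronic energy at B3LYP-D3(BJ)/def2-SVP in the gas phase stands at 9.2 kcal/mol above the minimum at the reactant end of the path; C5-C8 is 1.63 Å long (bond order 0.79), C7-O3 is 1.86 Å long (0.53).

Where does the transition state lie? The transition state lies at 32% of the stretch of the path in which the bonds change. The blind forecast that the transition state would be central does not hold: judged by how far the bond changes have come at the transition state, 34% on average (under 40% early, over 60% late), the transition state is early; the per cent of the stretch says where it lies on the way, which is another measure.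

How high is the barrier? The calculation finds a barrier of 14.8 kcal/mol in electronic energy above the minimum at the reactant end of the path at ωB97M-V/def2-TZVP//B3LYP-D3(BJ)/def2-SVP in the gas phase. The path itself has a barrier of 9.6 kcal/mol in electronic energy above the minimum at the reactant end of the path at B3LYP-D3(BJ)/def2-SVP in the gas phase. The blind forecast of 26.0 kcal/mol for the barrier in electronic energy above the minimum at the reactant end of the path at B3LYP-D3(BJ)/def2-SVP in the gas phase lies 16.4 kcal/mol over the calculated value.

Do C7-O3 and C5-C8 change together or one after the other? The blind forecast that C7-O3 would change before C5-C8 along the path holds: along the path C5-C8 lags behind C7-O3. For C7-O3 the mark is this: C7-O3 reaches half of its change at 32% of the stretch of the path in which the bonds change. The other bridge bond comes next: C5-C8 reaches half of its change at 56% of that stretch. As to the shape of the path, the blind forecast that the path would run in one stage holds: along the path the bonds change in one stage.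

Look at C5-C8 and C7-O3 once more: 98% into the stretch of the path in which the bonds change, the electronic energy at B3LYP-D3(BJ)/def2-SVP in the gas phase stands at 25.2 kcal/mol below the minimum at the reactant end of the path; C5-C8 is 2.39 Å long (bond order 0.08), C7-O3 is 2.42 Å long (0.02). The point at 98% of that stretch is not the path's end: its energy stands 26.3 kcal/mol above the minimum at the product end of the path. The step as a whole has a reaction energy of -51.5 kcal/mol in electronic energy between the minima at the two ends of the path at B3LYP-D3(BJ)/def2-SVP in the gas phase.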